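The forecaster thought first of a ring that falls apart. The reactant `C[C-:7]1[N+:1](=[CH2:3])[CH2:4][C@H:6](N)[CH2:2]1` is a five-membered ring in which the carbanion carbon C7 stands next to the positively charged N1, and N1 carries the exocyclic methylene C3. In the step C2-C6 breaks and N1-C4 breaks, and the ring atoms are shared out between `C[C:7]([N:1]=[CH2:3])=[CH2:2]` and `N[CH:6]=[CH2:4]`. In the drawn products C7-C2 rises to a double bond and C6-C4 rises to a double bond.

The forecaster reasoned that both fragments are neutral and conjugated, so that the step would remove the charge separation of the reactant. It expected a large driving force from this. The forecaster argued that such a driving force should keep the barrier under that of a neutral ring cleavage of the same kind. The forecaster concluded that the transition state would be early, with the ring only partly opened. On the two breaking bonds the forecaster thought that the electron pair on C7 would give the strongest push. C2-C6 was therefore expected to be the bond stretched furthest at the saddle point, and N1-C4 was expected to be stretched by a smaller amount. The amino group on C6 and the methyl group on C7 should, to the forecaster, support the emerging double bonds.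

The geometry comes before the energy. In the optimised ring the carbon-carbon bond starts from a C2-C6 distance of 1.55 Å at the reactant end of the path, and the saddle point has a C2-C6 distance of 2.02 Å at the transition state. On this length, the forecast of 2.20 Å for C2-C6 was 0.18 Å too long. The bond from nitrogen to the ring methylene is the other one to follow. The calculation finds an N1-C4 distance of 1.48 Å at the reactant end of the path and an N1-C4 distance of 2.19 Å at the transition state. The forecast of 1.95 Å for N1-C4 was 0.24 Å too short. The saddle point is characterised by a single imaginary frequency of 533i cm-1.

How far has each bond changed electronically? For what follows, the bond orders are of Wiberg's kind, in the IAO basis and the charges are IAO charges, at B3LYP-D3(BJ)/def2-SVP. In these terms the bond order of C2-C6 at the transition state, 0.49, is larger than that of N1-C4, 0.32. On the same scale, C2-C6 has covered 49% of the way to its product bond order at the transition state, and N1-C4 has covered 66% of the way to its product bond order. The two neighbouring carbon-carbon bonds show a bond order of 1.32 for C7-C2 and a bond order of 1.36 for C6-C4. As an overall gauge, the two breaking bonds have made 58% of their change in bond order on average. Regarding the place of the saddle point on the path: the blind forecast that the transition state would be early does not hold: the transition state is central.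

There remains the height of the saddle point. By way of convention, the level is M06-2X/def2-TZVP//B3LYP-D3(BJ)/def2-SVP in the gas phase and the energies are given in electronic energy, unless something else is named; a barrier is counted from the minimum at the reactant end of the path. Between the ring and the pair of fragments the computed path has a reaction energy of 1.3 kcal/mol in electronic energy between the minima at the two ends of the path at M06-2X/def2-TZVP//B3LYP-D3(BJ)/def2-SVP in the gas phase. At this level and between these minima, the step falls short of the large driving force that the forecaster expected. The climb to the saddle point comes out as a 49.0 kcal/mol barrier in electronic energy above the minimum at the reactant end of the path at M06-2X/def2-TZVP//B3LYP-D3(BJ)/def2-SVP in the gas phase. Here the blind forecast of 22.0 kcal/mol for the barrier in electronic energy above the minimum at the reactant end of the path at M06-2X/def2-TZVP//B3LYP-D3(BJ)/def2-SVP in the gas phase was 27.0 kcal/mol too low.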